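`FC(F)(F)/[CH:5]=[CH:8]/[CH:3]=[CH2:2].CC(=O)/[CH:7]=[CH:6]/Cl`

Six atoms carry all the bond changes in this step, and at the saddle point they close a ring: C2, C3, C8, C5, C7, C6. The diene is `FC(F)(F)/[CH:5]=[CH:8]/[CH:3]=[CH2:2]`, with the trifluoromethyl group on C5 and a plain methylene end at C2. Its partner is `CC(=O)/[CH:7]=[CH:6]/Cl`, with the acetyl group on C7 and the chlorine on C6. The whole step reads `FC(F)(F)/[CH:5]=[CH:8]/[CH:3]=[CH2:2].CC(=O)/[CH:7]=[CH:6]/Cl>>CC(=O)[C@H:7]1[C@H:5](C(F)(F)F)[CH:8]=[CH:3][CH2:2][C@@H:6]1Cl`.

Reading the drawn structures: C2-C6 forms and C5-C7 forms. C2-C3, C8-C5 and C6-C7 each drop to a single bond. C3-C8 rises to a double bond. The product `CC(=O)[C@H]1[C@H](C(F)(F)F)C=CC[C@@H]1Cl` is a cyclohexene with the acetyl, trifluoromethyl and chloro groups on three neighbouring ring carbons. The transition state located for it is the exo one, with the diene s-cis.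

Note to self on how the numbers were made: the saddle point and the minima on both sides were optimised at B3LYP-D3(BJ)/def2-SVP, and every other level below is a single point on those same geometries.

How high is the barrier at the geometry's own level, and how far away from that value does each other level put it? What does the reaction energy do alongside?

Convention for everything below: unless something else is named, an energy here is an electronic energy at B3LYP-D3(BJ)/def2-SVP in the gas phase, and a barrier is counted from the separated molecules. For the geometry's own level the calculation gives a barrier of 11.1 kcal/mol in electronic energy above the separated molecules at B3LYP-D3(BJ)/def2-SVP in the gas phase. Beside it stands a -48.9 kcal/mol reaction energy in electronic energy between the separate, relaxed molecules of the two sides at B3LYP-D3(BJ)/def2-SVP in the gas phase.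

Now the others, name by name. The next name on my list comes with a barrier of 22.4 kcal/mol in electronic energy above the separated molecules at B3LYP/6-31G(d)//B3LYP-D3(BJ)/def2-SVP in the gas phase. As a shift, going from B3LYP-D3(BJ)/def2-SVP to B3LYP/6-31G(d)//B3LYP-D3(BJ)/def2-SVP, in electronic energy in the gas phase, raises the barrier, counted from the separated molecules, by 11.3 kcal/mol. Its energy of reaction comes out as a -37.3 kcal/mol reaction energy in electronic energy between the separate, relaxed molecules of the two sides at B3LYP/6-31G(d)//B3LYP-D3(BJ)/def2-SVP in the gas phase.

Same basis set name, other functional name: on the same geometries this comes out as a barrier of 13.3 kcal/mol in electronic energy above the separated molecules at M06-2X/6-31G(d)//B3LYP-D3(BJ)/def2-SVP in the gas phase. Here going from B3LYP-D3(BJ)/def2-SVP to M06-2X/6-31G(d)//B3LYP-D3(BJ)/def2-SVP, in electronic energy in the gas phase, raises the barrier, counted from the separated molecules, by 2.2 kcal/mol.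

Back to the basis set of the geometry, I find a barrier of 9.6 kcal/mol in electronic energy above the separated molecules at PBE0-D3(BJ)/def2-SVP//B3LYP-D3(BJ)/def2-SVP in the gas phase. For this one, going from B3LYP-D3(BJ)/def2-SVP to PBE0-D3(BJ)/def2-SVP//B3LYP-D3(BJ)/def2-SVP, in electronic energy in the gas phase, lowers the barrier, counted from the separated molecules, by 1.4 kcal/mol.

Then the two remaining names. Going from B3LYP-D3(BJ)/def2-SVP to ωB97X-D/def2-SVP//B3LYP-D3(BJ)/def2-SVP, in electronic energy in the gas phase, raises the barrier, counted from the separated molecules, by 4.6 kcal/mol. Going from B3LYP-D3(BJ)/def2-SVP to ωB97M-V/def2-TZVP//B3LYP-D3(BJ)/def2-SVP, in electronic energy in the gas phase, raises the barrier, counted from the separated molecules, by 7.7 kcal/mol.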